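`C/[CH:8]=[CH:4]/[CH:3]=[CH2:7].C[C:6](C)=[CH:5]C(=O)C(F)(F)F`

Notes to self: the ring to watch is the one the reacting atoms make at the saddle point, six atoms, C7, C3, C4, C8, C6 and C5, in the step `C/[CH:8]=[CH:4]/[CH:3]=[CH2:7].C[C:6](C)=[CH:5]C(=O)C(F)(F)F>>C[C@@H:8]1[CH:4]=[CH:3][CH2:7][C@H:5](C(=O)C(F)(F)F)[C:6]1(C)C`. The step drawn here, read from left to right, is a Diels-Alder reaction.

Reading the drawing: C7 is the methylene end of the diene, C8 is the end with the methyl group, and C3 and C4 are its two inner carbons. On the dienophile, C5 carries the trifluoroacetyl group and C6 carries two methyl groups. Two bonds form, C7-C5 and C8-C6. C5-C6 drops to a single bond, C7-C3 and C4-C8 drop to single bonds, and C3-C4 rises to a double bond. In the drawn product, C8 keeps its methyl group, C6 its two, and C5 its trifluoroacetyl group. The transition state is endo, with the trifluoroacetyl carbonyl group s-cis to the C5-C6 double bond.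

The saddle point and the minima on both sides were optimised at B3LYP-D3(BJ)/def2-SVP. Every other level below is a single point on those geometries. Open questions for these structures: how high is the barrier at the geometry's own level, what separates the two sides, and what does each other level give, with what shift?

Convention for these notes: what follows is electronic energy at B3LYP-D3(BJ)/def2-SVP in the gas phase, with each barrier counted from the separated molecules, wherever nothing else is named.

The calculation at the geometry's own level gives a 15.1 kcal/mol barrier at B3LYP-D3(BJ)/def2-SVP in the gas phase, in electronic energy, above the separated molecules. Across the whole step it has a -35.4 kcal/mol reaction energy at B3LYP-D3(BJ)/def2-SVP in the gas phase, in electronic energy, between the separate, relaxed molecules of the two sides.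

Now the dispersion term comes off. Next in line stands a 29.4 kcal/mol barrier at B3LYP/def2-SVP//B3LYP-D3(BJ)/def2-SVP in the gas phase, in electronic energy, above the separated molecules. Alongside it goes a -22.6 kcal/mol reaction energy at B3LYP/def2-SVP//B3LYP-D3(BJ)/def2-SVP in the gas phase, in electronic energy, between the separate, relaxed molecules of the two sides. At B3LYP-D3(BJ)/def2-SVP, in electronic energy, the D3(BJ) dispersion term lowers the barrier, counted from the separated molecules, by 14.3 kcal/mol.

Then a change of basis set alone. This single point has a 19.9 kcal/mol barrier at B3LYP-D3(BJ)/def2-TZVP//B3LYP-D3(BJ)/def2-SVP in the gas phase, in electronic energy, above the separated molecules. Its partner figure for the step is a -26.9 kcal/mol reaction energy at B3LYP-D3(BJ)/def2-TZVP//B3LYP-D3(BJ)/def2-SVP in the gas phase, in electronic energy, between the separate, relaxed molecules of the two sides. In electronic energy in the gas phase, the change from B3LYP-D3(BJ)/def2-SVP to B3LYP-D3(BJ)/def2-TZVP//B3LYP-D3(BJ)/def2-SVP raises the barrier, counted from the separated molecules, by 4.8 kcal/mol.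

Two levels remain, each with another functional. The first of them has a 17.1 kcal/mol barrier at M06-2X/6-31G(d)//B3LYP-D3(BJ)/def2-SVP in the gas phase, in electronic energy, above the separated molecules. For the step as a whole it gives a -43.3 kcal/mol reaction energy at M06-2X/6-31G(d)//B3LYP-D3(BJ)/def2-SVP in the gas phase, in electronic energy, between the separate, relaxed molecules of the two sides. In electronic energy in the gas phase, the change from B3LYP-D3(BJ)/def2-SVP to M06-2X/6-31G(d)//B3LYP-D3(BJ)/def2-SVP raises the barrier, counted from the separated molecules, by 2.0 kcal/mol.

The last one has a 19.2 kcal/mol barrier at ωB97X-D/def2-SVP//B3LYP-D3(BJ)/def2-SVP in the gas phase, in electronic energy, above the separated molecules. Beside that stands a -44.4 kcal/mol reaction energy at ωB97X-D/def2-SVP//B3LYP-D3(BJ)/def2-SVP in the gas phase, in electronic energy, between the separate, relaxed molecules of the two sides. In electronic energy in the gas phase, the change from B3LYP-D3(BJ)/def2-SVP to ωB97X-D/def2-SVP//B3LYP-D3(BJ)/def2-SVP raises the barrier, counted from the separated molecules, by 4.1 kcal/mol. Outside that comparison, for steps of this kind the more reliable ωB97M-V/def2-TZVP puts the reaction energy about 10 kcal/mol lower than B3LYP-D3(BJ)/def2-TZVP does, which would make it about -37 kcal/mol for this step. ωB97M-V/def2-TZVP also gives this step a barrier of 21.8 kcal/mol.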